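Partner A is `C[C:2](C)=[O+:8][O-:7]`, which bears C2, O7 and O8, and partner B is `[NH2:4]Cc1cc(F)cc(F)c1`, which bears N4 and H4. The frontier orbitals come first. Partner A brings the HOMO of partner A at -6.0 eV at B3LYP-D3(BJ)/def2-SVP and the LUMO of partner A at -1.6 eV at B3LYP-D3(BJ)/def2-SVP. Partner B brings the HOMO of partner B at -6.6 eV at B3LYP-D3(BJ)/def2-SVP and the LUMO of partner B at -0.8 eV at B3LYP-D3(BJ)/def2-SVP. Two gaps can be formed from these orbitals, one for each direction of electron flow. The gap from the HOMO of partner A to the LUMO of partner B at B3LYP-D3(BJ)/def2-SVP, 5.3 eV, is larger than the gap from the HOMO of partner B to the LUMO of partner A at B3LYP-D3(BJ)/def2-SVP, 5.0 eV. Which partner gives up electrons as the two approach? That question stays open until the transition state.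

The reaction is `C[C:2](C)=[O+:8][O-:7].Fc1cc(F)cc(C[NH2:4])c1>>C[C:2](C)([O:8][OH:7])[NH:4]Cc1cc(F)cc(F)c1`. As drawn, from left to right, this step is an addition of an N-H bond across a carbonyl oxide. Read off the structures, two bonds form and one breaks: N4 attaches to C2, and H4 moves from N4 to the terminal oxygen O7. C2 carries two methyl groups and stands in a double bond to O8, which has a formal positive charge, while O7 has a formal negative charge. In the product, C2-O8 drops to a single bond. N4 is bonded to a methylene group, which joins it to a benzene ring with two fluorine atoms. Does the hydrogen travel in the same step as the attack on C2, or does an intermediate lie between these events?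

The path runs in two stages through a single transition state, with no minimum between them. The saddle point has a single imaginary frequency of 179i cm-1. What moves in that mode? C2-N4 makes up 56% of the stretching of the three forming and breaking bonds in the imaginary mode, and O7-H4 makes up 42% of the stretching of the three forming and breaking bonds in the imaginary mode. N4-H4 makes up 1% of the stretching of the three forming and breaking bonds in the imaginary mode. The optimised structure has C2-N4 at 2.07 Å and O7-H4 at 1.75 Å and N4-H4 at 1.06 Å at the transition state. For scale, the ends of the path have C2-N4 at 1.47 Å and O7-H4 at 0.98 Å at the product end of the path, and N4-H4 at 1.03 Å at the reactant end of the path.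

How far has each bond come at the saddle point? Bond orders are Wiberg bond orders in the IAO basis and charges are IAO charges, at B3LYP-D3(BJ)/def2-SVP. The bond order of O7-H4 at the transition state, 0.14, is smaller than that of C2-N4, 0.35. The bond that breaks stands at an N4-H4 bond order of 0.77 at the transition state. C2-N4 stands at 35% of its change in bond order. O7-H4 stands at 12% of its change in bond order, and N4-H4 stands at 13% of its change in bond order. And the two bonds to the moving hydrogen? Along the path O7-H4 and N4-H4 change together. Where on the path does the transition state lie? The three forming and breaking bonds have made 20% of their change in bond order on average at the transition state, and this is an early transition state.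

Now the open question on the electrons. Partner B has given up 0.19 e of charge at the transition state, and partner A has taken up 0.19 e of charge at the transition state. N4 itself has a charge of -0.55 e on N4 at the reactant end of the path and a charge of -0.43 e on N4 at the transition state.

How high is the climb? The level is ωB97M-V/def2-TZVP//B3LYP-D3(BJ)/def2-SVP in the gas phase, the energies are given in enthalpy and a barrier is counted from the separated molecules, unless something else is named. The climb comes out as a -1.6 kcal/mol barrier above the separated molecules, in enthalpy at ωB97M-V/def2-TZVP//B3LYP-D3(BJ)/def2-SVP in the gas phase. Beside it stands a 6.6 kcal/mol barrier above the complex of the two partners, in enthalpy at ωB97M-V/def2-TZVP//B3LYP-D3(BJ)/def2-SVP in the gas phase. Counted from the separated molecules this barrier is negative: the two first bind to a complex 8.2 kcal/mol below them, and the saddle point still lies below where they started.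

Where does the step end? The calculation closes it with a reaction energy of -39.4 kcal/mol between the separate, relaxed molecules of the two sides, in enthalpy at ωB97M-V/def2-TZVP//B3LYP-D3(BJ)/def2-SVP in the gas phase.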